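`O=[C:8]=[C:7](F)F.Cl[C:6]#[CH:5]`

Notes on one step, straight from the drawing. On the left, C7 of the ketene `O=[C:8]=[C:7](F)F` carries two fluorines and is double-bonded to C8, the carbon that also carries the oxygen. The other molecule, `Cl[C:6]#[CH:5]`, is an alkyne with chlorine on C6 and a hydrogen on C5. On the right stands a single molecule, `O=[C:8]1[C:7](F)(F)[C:6](Cl)=[CH:5]1`. The step drawn here, read from left to right, is a [2+2] cycloaddition of a ketene with an alkyne to a cyclobutenone.

The product ring has four carbons. Two bonds form, C7-C6 and C8-C5. The chlorine-bearing C6 ends up bonded to the difluorinated C7, and the hydrogen-bearing C5 ends up bonded to C8. No link between two atoms is gone on the right. C7-C8 drops to a single bond. C5-C6, a triple bond on the left, is a double bond on the right. C7 is a saturated carbon on the right, with four single bonds, and C8 is the ketone carbon.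

The level is B3LYP-D3(BJ)/def2-SVP in the gas phase, for geometries and harmonic frequencies too; each reaction energy is the difference between the separate, relaxed molecules of the two sides: what the product side has, less what the reactant side has; throughout this class two molecules become one; 298.15 K, every species an ideal gas at 1 atm. This step's reaction energy is -78.0 kcal/mol in electronic energy and -62.4 kcal/mol in free energy: a correction of +15.6 kcal/mol. By itself the entropy term is +12.9 kcal/mol: of two molecules' translation and rotation only one molecule's is left in the product; the remaining +2.7 kcal/mol of the correction comes from zero-point energy and thermal enthalpy. Leaving the class aside and counting all 22,021 computed steps in which two molecules become one, none larger than 28 non-hydrogen atoms, the median of the corrections is +18.1 kcal/mol and four in five fall between +16.1 kcal/mol and +19.7 kcal/mol; so a step of no known class is estimated by its electronic reaction energy plus 18.1 kcal/mol, with 2.0 kcal/mol as the margin. That margin comes from the classes counted, most of them cycloadditions, and does not hold for every class: many steps that join two molecules add only about 15 kcal/mol. Within the class, over 76 counted steps, the correction has its median at +15.9 kcal/mol; +15.0 kcal/mol to +17.3 kcal/mol holds four of five; the step told here stands inside that range. The finer rule puts the reaction energy in free energy of a further step of the class at its electronic reaction energy plus 15.9 kcal/mol, margin 1.4 kcal/mol, that range's farthest reach from its median; a margin here is on the correction alone, not on the reaction energy's own accuracy. On this step, by the count of molecules alone, -78.0 kcal/mol plus 18.1 kcal/mol gives -59.9 kcal/mol, 2.5 kcal/mol from the computed -62.4 kcal/mol: outside the count's margin of 2.0 kcal/mol. Worked with the class's median, -78.0 kcal/mol plus 15.9 kcal/mol comes to -62.1 kcal/mol, 0.3 kcal/mol from the computed -62.4 kcal/mol, inside the class's margin of 1.4 kcal/mol; on this step the class's rule is the closer of the two.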